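On seeing the structures, the forecaster thought of a shift of the carboxyl carbon across a three-carbon allylic unit. The reactant is `C/C=C(\C)C(O)C(=O)O`, with labels `C/[CH:6]=[C:3](\C)[CH:7](O)[C:4](=O)O`, and the product is `C/[C:3](=[CH:7]/O)[CH:6](C)[C:4](=O)O`. In the drawn structures C4 is the carboxyl carbon and C7 is the carbon that carries the hydroxyl group. C3 bears a methyl group and stands between C7 and C6. C6 is the alkene carbon that also bears a methyl group. Reading the two drawings against each other, C7-C4 breaks and C4-C6 forms. C3-C6 drops to a single bond, and C7-C3 rises to a double bond. The hydroxyl-bearing carbon thus becomes part of an enol. The reacting atoms C4, C7, C3 and C6 close a ring of four atoms at the saddle point.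

The forecaster reasoned that no catalyst and no neighbouring lone pair would help the carboxyl carbon on its way. It reasoned that the step should therefore be a thermally disfavoured rearrangement through a tight arrangement of four centres. The forecaster thought that the hydroxyl group on C7 would ease the departure of the carboxyl carbon somewhat. The carboxyl group was expected to take up some negative character during the shift. The forecaster pictured the matching positive character as spread over the allylic carbons and the hydroxyl oxygen, and it thought that the two methyl groups would steady that fragment mildly. Without true ionisation, the forecaster argued, the barrier should remain above those of ordinary sigmatropic shifts. On geometry, the forecaster reasoned that a carbon shift of such symmetric appearance should have two partial bonds of like length. Both were expected to be stretched well beyond an ordinary single bond. The forecaster concluded that the transition state would be central.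

The calculation can be taken up in the same sequence, beginning with the geometry. The bond that has to open is found as C7-C4 at 1.53 Å at the reactant end of the path. At the saddle point the optimised structure has C7-C4 at 1.88 Å at the transition state. On this distance, the forecast of 2.18 Å for C7-C4 was 0.30 Å too long. The new bond to the migrating carbon appears as C4-C6 at 1.91 Å, and once the shift is complete the path ends with C4-C6 at 1.51 Å at the product end of the path. The blind forecast of 2.15 Å for C4-C6 at the transition state was 0.24 Å too long. Set side by side, C4-C6 at the transition state, 1.91 Å, and C7-C4, 1.88 Å, are about the same.

How far each bond has come is a question for the bond orders, and a convention is needed: the bond orders are of Wiberg's kind, in the IAO basis and the charges are IAO charges, at B3LYP-D3(BJ)/def2-SVP. The analysis assigns a C7-C4 bond order of 0.48 at the transition state and a C4-C6 bond order of 0.47. The allylic backbone shows a C7-C3 bond order of 1.12 and a C3-C6 bond order of 1.20. Expressed as progress, C7-C4 has covered 49% of the way to its product bond order, and C4-C6 has covered 48% of the way to its product bond order. The computed path adds two facts: the path runs in one stage, and along the path C7-C4 and C4-C6 change together. The same analysis returns a synchronicity of 0.99 at the transition state. As to where the saddle point lies between the two minima, the blind forecast that the transition state would be central holds: the transition state is central.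

The energies remain, and they too need their convention stated: barriers are counted from the minimum at the reactant end of the path; unless something else is named they are given in electronic energy, in the gas phase, at ωB97M-V/def2-TZVP//B3LYP-D3(BJ)/def2-SVP. Between its two ends the step has a reaction energy of -4.4 kcal/mol in electronic energy between the minima at the two ends of the path at ωB97M-V/def2-TZVP//B3LYP-D3(BJ)/def2-SVP in the gas phase. The climb to the four-membered saddle point is a barrier in electronic energy above the minimum at the reactant end of the path at ωB97M-V/def2-TZVP//B3LYP-D3(BJ)/def2-SVP in the gas phase that comes to 72.7 kcal/mol. For this last quantity, the blind forecast of 49.0 kcal/mol for the barrier in electronic energy above the minimum at the reactant end of the path at ωB97M-V/def2-TZVP//B3LYP-D3(BJ)/def2-SVP in the gas phase was 23.7 kcal/mol too low.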